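`O=c1o[cH:4][cH:9][cH:3][cH:2]1.CC(=O)N(C)[C:6](C)=[CH2:5]>>CC(=O)N(C)[C@@:6]1(C)[C@H:4]2OC(=O)[C@H:2]([CH:3]=[CH:9]2)[CH2:5]1`

`O=c1o[cH:4][cH:9][cH:3][cH:2]1.C[C:6](C)=[CH2:5]>>C[C:6]1(C)[C@H:4]2OC(=O)[C@H:2]([CH:3]=[CH:9]2)[CH2:5]1`

Taken from left to right as drawn, the one reaction is a Diels-Alder reaction of a 2-pyrone with an alkene and so is the other.

The pyrone is the same molecule on the left-hand side of both reactions, and the same ring positions get joined in both. Reading round that ring, the ring oxygen is bonded to C4, the ring runs on through C9 and C3 to C2, and C2 is bonded to the carbonyl carbon, which closes back onto the ring oxygen. The partner on the left is an alkene with a terminal methylene, C5, double-bonded to C6, and C6 bears a methyl group in both the acetyl(methyl)amino member and the methyl member. On the right-hand side, each member has a single molecule, a bridged bicyclic lactone, with the ring oxygen and the carbonyl carbon now spanning C2 and C4. Two bonds form that the left-hand side does not have: C2-C5 and C4-C6. C5-C6 drops to a single bond. In the pyrone ring, C2-C3 drops to a single bond, C9-C4 drops to a single bond, and C3-C9 rises to a double bond. No pair of atoms bonded on the left-hand side comes apart on the right-hand side. The one group that is changed is the second substituent on C6: an acetyl(methyl)amino group, attached through its nitrogen, in the acetyl(methyl)amino member, and another methyl group in the methyl member. It sits directly on C6 on both sides, on an atom whose bonds change: on the left C6 is an alkene carbon, and on the right it is a ring carbon with four single bonds.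

Lower means further towards the negative; at 1.0 kcal/mol or less apart, two reaction energies are too close to call; one definition serves both members: right-hand side less left-hand side, taken between the separate, relaxed molecules of the two sides; what is compared throughout is the electronic reaction energy in the gas phase; at neither level is a structure relaxed again: reactants and products stand as optimised at B3LYP-D3(BJ)/def2-SVP.

The acetyl(methyl)amino member has a reaction energy of -23.0 kcal/mol at M06-2X/def2-TZVP, the methyl member one of -25.8 kcal/mol: the methyl member is lower in reaction energy by 2.8 kcal/mol.

At ωB97M-V/def2-TZVP the acetyl(methyl)amino member shows a reaction energy of -26.9 kcal/mol, the methyl member one of -29.2 kcal/mol; the difference comes to 2.3 kcal/mol, and the lower value belongs to the methyl member.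

Subtracting the acetyl(methyl)amino member's reaction energy from the methyl member's gives the energy of a formal exchange: the methyl member's reaction forwards, the acetyl(methyl)amino member's backwards.

As the level changes, the acetyl(methyl)amino member's reaction energy shifts by -3.9 kcal/mol, the methyl member's by -3.4 kcal/mol; the difference between the two changes by 0.5 kcal/mol, from -2.8 kcal/mol to -2.3 kcal/mol.

From 125 reactions of this class 178 pairs were formed and counted: the median shift of a reaction energy is 3.9 kcal/mol in size, the median change of a difference 0.3 kcal/mol; eight in ten differences change by 0.5 kcal/mol or less; of 116 pairs with a lower member at M06-2X/def2-TZVP, that member is still the lower at ωB97M-V/def2-TZVP in 104, the other one in none, and the call is too close in 12; that count includes this pair.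

For a pair of the class that was not counted, take the difference at ωB97M-V/def2-TZVP to be its value at M06-2X/def2-TZVP: within 0.5 kcal/mol of that value eight times out of ten; the lower member stays the lower in 104 of 116 pairs that can be ranked; one reaction energy alone shifts by 3.9 kcal/mol in the median, at least double the 0.3 kcal/mol of a difference; whether either level is right in itself, these counts do not say.

The rule, applied to this pair, misses by 0.5 kcal/mol, within the 0.5 kcal/mol allowed; the ranking is the same both times: the methyl member lies lower at M06-2X/def2-TZVP and at ωB97M-V/def2-TZVP.

How often such an estimate holds was counted on some computed cases of the class; for further cases it may hold less often.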